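`C/[N:1]=[C:5](\C(F)(F)F)[O:9][c:6]1ccc([N+](=O)[O-])cc1`

C6-N1 has to be made and C6-O9 has to be broken in `C/[N:1]=[C:5](\C(F)(F)F)[O:9][c:6]1ccc([N+](=O)[O-])cc1>>C[N:1]([C:5](C(F)(F)F)=[O:9])[c:6]1ccc([N+](=O)[O-])cc1`. The step drawn here, read from left to right, is a Chapman rearrangement. The reactant is an aryl imidate. Its carbon C5 has three partners: a trifluoromethyl group, N1 through a double bond, and O9 through a single bond. N1 bears a methyl group, and the double-bond geometry as drawn places that methyl group on the same side as the trifluoromethyl group and across from O9. O9 links C5 to C6, a carbon of a benzene ring, and that ring carries a nitro group at the position para to C6. The four atoms C6, O9, C5 and N1 make an open chain in the reactant, with C6 at one end and N1 at the other. The methyl, trifluoromethyl and nitro groups keep all their bonds on both sides of the arrow, and the only formal charges, those within the nitro group, stand unchanged. C6 remains a ring carbon and keeps its two ring neighbours. No bond to hydrogen changes, and no atom enters or leaves, so the product is an isomer of the reactant. Four bonds change in the step. C6-N1 forms and C6-O9 breaks, so C6 exchanges an oxygen partner for a nitrogen partner. O9-C5 rises to a double bond, and C5-N1 drops to a single bond. The product is a tertiary amide: N1 now bears the methyl group, the carbonyl carbon C5 and the ring carbon C6, and C5 now bears O9 as its carbonyl oxygen beside the trifluoromethyl group. Both barriers count from the reactant at its lowest located minimum, at B3LYP-D3(BJ)/def2-SVP, with geometries and harmonic frequencies of that level, as an ideal gas at 298.15 K and 1 atm; in this class one molecule passes through the saddle point. A Gibbs free energy of activation adds to the electronic barrier the changes in zero-point energy, thermal enthalpy and, times minus the temperature, entropy. A correction of -1.5 kcal/mol leads from 40.5 kcal/mol in electronic energy to 39.0 kcal/mol in free energy. 127 reactions of the class are counted: their median correction is -1.0 kcal/mol, and four of five run from -1.7 kcal/mol to -0.5 kcal/mol; here it lies inside that range. Taking 1.0 kcal/mol off the electronic barrier of each of these reactions gave the one in free energy to within 0.7 kcal/mol in at least four cases in five: the margin to keep. 40.5 kcal/mol less 1.0 kcal/mol leaves 39.5 kcal/mol; computed: 39.0 kcal/mol; the gap, 0.5 kcal/mol, lies inside the margin.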